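Which bonds change in the step `C[C:1](=[O:3])/[CH:7]=[C:4](/c1c(F)c(F)c(F)c(F)c1F)[CH3:8]>>C/[C:1]([OH:3])=[CH:7]/[C:4](c1c(F)c(F)c(F)c(F)c1F)=[CH2:8]`, what stands at its reacting atoms, and where does this step stand in its class?

H8-O3 has to be made and H8-C8 has to be broken. As drawn, from left to right, this step is a [1,5] sigmatropic shift of hydrogen from a methyl group, cis to the carbonyl group, to the oxygen of an enone or enal, giving a dienol.

The reactant `C[C:1](=[O:3])/[CH:7]=[C:4](\[CH3:8])c1c(F)c(F)c(F)c(F)c1F` is a methyl ketone. C1 carries the carbonyl oxygen O3, a methyl group and C7. C7 bears one hydrogen and is double-bonded to C4. C4 has no hydrogen of its own; it bears the methyl carbon C8 and a pentafluorophenyl ring, a benzene ring with fluorine on all five remaining positions. C8 holds three hydrogens, and H8 is one of them. The chain that links the two ends of the shift runs C8, C4, C7, C1, O3, and no atom in the drawing carries a formal charge.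

The product is `[CH2:8]=[C:4](/[CH:7]=[C:1](/C)[OH:3])c1c(F)c(F)c(F)c(F)c1F`. H8 passes from C8 to O3. C8 is now a methylene end with two hydrogens, and O3 is the oxygen of a hydroxyl group on C1. C1-O3 drops to a single bond, and C7-C1 rises to a double bond. C4-C7 drops to a single bond, and C8-C4 rises to a double bond. The two carbon-carbon double bonds of the product flank C4-C7: one ends at the methylene carbon C8, the other at C1, which carries the hydroxyl group and the methyl group. Across C7-C1, as drawn, the hydroxyl group stands cis to C4 and the methyl group trans to it.

One set of geometries, optimised at B3LYP-D3(BJ)/def2-SVP, serves both levels; the energies are electronic, in the gas phase; reaction energies are differences between the reactant and the product, each at its lowest located minimum. The reaction energy of this step is 8.1 kcal/mol at M06-2X/def2-TZVP, 9.6 kcal/mol at ωB97M-V/def2-TZVP, a shift of +1.5 kcal/mol. In this class, with 153 steps counted, shifts run from +1.5 kcal/mol to +2.0 kcal/mol in eight cases of ten, with a median of +1.8 kcal/mol; this step, one of those counted, lies at the lower end of that span. On a further step of the class, add 1.8 kcal/mol to the value at M06-2X/def2-TZVP, and the result estimates that step's reaction energy at ωB97M-V/def2-TZVP, allowing 0.3 kcal/mol (how far that span reaches from its median); the margin tells how well the one level can stand in for the other in this class, not how accurate either is. For this step the rule yields 8.1 kcal/mol plus 1.8 kcal/mol, that is 9.9 kcal/mol; the value computed at ωB97M-V/def2-TZVP is 9.6 kcal/mol, 0.3 kcal/mol away, inside the margin.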